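`C/[CH:1]=[CH:9]/[CH2:7][CH2:8]/[CH:2]=[CH:6]/C(N)=O`

What changes in this step, and how far is its barrier corrected?

Start with the ring: at the saddle point the reacting atoms form a ring of six atoms, C1, C9, C7, C8, C2 and C6, in a boat shape, and the step as drawn is `C/[CH:1]=[CH:9]/[CH2:7][CH2:8]/[CH:2]=[CH:6]/C(N)=O>>C[C@@H:1]([CH:9]=[CH2:7])[C@H:6](C(N)=O)[CH:2]=[CH2:8]`.

The step drawn here, read from left to right, is a Cope rearrangement.

The reactant is an open chain with two carbon-carbon double bonds, C1-C9 and C2-C6, both drawn trans and linked through the methylene carbons C7 and C8. C1 bears a methyl group and one hydrogen; C6 bears a primary amide group and one hydrogen. In the step, C1-C6 forms and C7-C8 breaks. C1-C9 and C2-C6 each drop to a single bond, while C9-C7 and C8-C2 each rise to a double bond. In the product, an open chain, C1 bears the methyl group, a hydrogen and a vinyl group made of C9 and C7. C6 bears the amide group, a hydrogen and a vinyl group made of C2 and C8. Both atoms are stereocentres as drawn.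

In this class one molecule passes through the saddle point; its barriers here are measured from the reactant at its lowest located minimum, at B3LYP-D3(BJ)/def2-SVP, gas phase, on that level's own geometries and harmonic frequencies.

At absolute zero the vibrations still hold energy, the zero-point energy; its change up to the saddle point corrects the electronic barrier.

In electronic energy the barrier is 39.6 kcal/mol, with zero-point energy 38.0 kcal/mol: this step's correction comes to -1.6 kcal/mol.

506 steps counted for the class: a median correction of -1.1 kcal/mol, four in five between -1.5 kcal/mol and -0.5 kcal/mol; this step's correction lies under that range.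

With only the electronic barrier of a further step in hand: take off 1.1 kcal/mol, keep 0.6 kcal/mol as margin; at least four of five counted steps lay inside.

Tried on this step: 39.6 kcal/mol with 1.1 kcal/mol taken off comes to 38.5 kcal/mol; the calculation gives 38.0 kcal/mol: 0.5 kcal/mol off, inside the margin; the margin is the greater distance from the median to an end of the range, so a step past the end nearer the median may still fall inside it. B3LYP-D3(BJ)/def2-SVP puts this step's electronic barrier too low: on the same geometries ωB97M-V/def2-TZVP gives 47.6 kcal/mol.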